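Start with the groups, as drawn in `FC(F)(F)[C:3]1=[C:4](c2cccnc2)[C@@H:7]2CC[C@H:8]1[C:2]2=[O:6]>>[O+:6]#[C-:2].FC(F)(F)[C:3]1=[CH:8]CC[CH:7]=[C:4]1c1cccnc1`. C3 carries the trifluoromethyl group and C4 carries a pyridine ring, and these two carbons share the double bond. C7 sits next to C4 and C8 sits next to C3. Each of them is bonded to the carbonyl carbon C2, and a two-carbon chain links them as well. What must change? C7-C2 and C8-C2 break. C7-C4 and C3-C8 rise to double bonds, C4-C3 drops to a single bond, and C2-O6 becomes the triple bond of the departing molecule. As drawn, from left to right, this step is a cheletropic loss of carbon monoxide from a cyclic ketone to a diene.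

What would you expect from the structures alone? The forecaster reasoned that opening the bicyclic framework and forming carbon monoxide would drive the step. It argued that two new pi bonds would only partly repay the two lost carbon-carbon sigma bonds. The forecaster concluded that the step should run clearly downhill. It expected the pyridine ring to extend conjugation in the forming diene and ease the barrier slightly. The forecaster thought the trifluoromethyl group would have little directional effect. It judged that the step should require heating.

So how high is the climb? First the convention: energies are given in electronic energy at ωB97M-V/def2-TZVP//B3LYP-D3(BJ)/def2-SVP in the gas phase, unless something else is named, and a barrier is counted from the reactant at its lowest located minimum. The calculation arrives at a barrier in electronic energy above the reactant at its lowest located minimum at ωB97M-V/def2-TZVP//B3LYP-D3(BJ)/def2-SVP in the gas phase that comes to 38.0 kcal/mol. The blind forecast of 32.0 kcal/mol for the barrier in electronic energy above the reactant at its lowest located minimum at ωB97M-V/def2-TZVP//B3LYP-D3(BJ)/def2-SVP in the gas phase lies 6.0 kcal/mol under the calculated value.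

Is that the only number you can quote for this saddle point? Zero-point energy is the vibrational energy a molecule keeps even in its lowest vibrational state. Adding it leaves you with a barrier in electronic energy with zero-point energy above the reactant at its lowest located minimum at ωB97M-V/def2-TZVP//B3LYP-D3(BJ)/def2-SVP in the gas phase that comes to 35.5 kcal/mol. The next kind of energy brings you to a barrier in enthalpy above the reactant at its lowest located minimum at ωB97M-V/def2-TZVP//B3LYP-D3(BJ)/def2-SVP in the gas phase that comes to 35.9 kcal/mol. Then comes a barrier in free energy (harmonic, 1 atm) above the reactant at its lowest located minimum at ωB97M-V/def2-TZVP//B3LYP-D3(BJ)/def2-SVP in the gas phase that comes to 34.7 kcal/mol. What about the low modes? Their treatment yields a barrier in free energy (low modes after Grimme, 1 atm) above the reactant at its lowest located minimum at ωB97M-V/def2-TZVP//B3LYP-D3(BJ)/def2-SVP in the gas phase that comes to 35.0 kcal/mol. And the standard state? Changing it takes you to a barrier in free energy (harmonic, 1 M) above the reactant at its lowest located minimum at ωB97M-V/def2-TZVP//B3LYP-D3(BJ)/def2-SVP in the gas phase that comes to 34.7 kcal/mol. The low-mode version is a barrier in free energy (low modes after Grimme, 1 M) above the reactant at its lowest located minimum at ωB97M-V/def2-TZVP//B3LYP-D3(BJ)/def2-SVP in the gas phase that comes to 35.0 kcal/mol.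

Now keep the geometries and change the method. What do you get? On the geometries optimised at B3LYP-D3(BJ)/def2-SVP, the saddle point's and those of the minima on both sides, the barrier in electronic energy above the reactant at its lowest located minimum in the gas phase comes to 35.4 kcal/mol at B3LYP-D3(BJ)/def2-SVP, 42.0 kcal/mol at PBE0-D3(BJ)/def2-SVP, 40.5 kcal/mol at ωB97X-D/def2-TZVP and 38.0 kcal/mol at ωB97M-V/def2-TZVP. In electronic energy in the gas phase, the change from B3LYP-D3(BJ)/def2-SVP to PBE0-D3(BJ)/def2-SVP//B3LYP-D3(BJ)/def2-SVP raises the barrier, counted from the reactant at its lowest located minimum, by 6.6 kcal/mol. Likewise, in electronic energy in the gas phase, the change from B3LYP-D3(BJ)/def2-SVP to ωB97X-D/def2-TZVP//B3LYP-D3(BJ)/def2-SVP raises the barrier, counted from the reactant at its lowest located minimum, by 5.1 kcal/mol.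

And a surrounding medium? Going from the gas phase to a conductor-like polarizable continuum model of toluene at B3LYP-D3(BJ)/def2-SVP, in electronic energy, moves the barrier, counted from the reactant at its lowest located minimum, by 0.7 kcal/mol, which counts as about the same. Next, going from the gas phase to the SMD (solvation model based on density) continuum model of toluene at B3LYP-D3(BJ)/def2-SVP, in electronic energy, raises the barrier, counted from the reactant at its lowest located minimum, by 2.0 kcal/mol. Then, going from the gas phase to a conductor-like polarizable continuum model of acetonitrile at B3LYP-D3(BJ)/def2-SVP, in electronic energy, raises the barrier, counted from the reactant at its lowest located minimum, by 1.2 kcal/mol. Likewise, going from the gas phase to the SMD (solvation model based on density) continuum model of acetonitrile at B3LYP-D3(BJ)/def2-SVP, in electronic energy, raises the barrier, counted from the reactant at its lowest located minimum, by 2.4 kcal/mol.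

Where does the step lead? The path has a 5.3 kcal/mol reaction energy in electronic energy between the minima at the two ends of the path at ωB97M-V/def2-TZVP//B3LYP-D3(BJ)/def2-SVP in the gas phase. It also has an 8.0 kcal/mol reaction energy in electronic energy between the minima at the two ends of the path at B3LYP-D3(BJ)/def2-SVP in the gas phase. The products, once apart, show a 7.9 kcal/mol reaction energy in electronic energy between the separate, relaxed molecules of the two sides at ωB97M-V/def2-TZVP//B3LYP-D3(BJ)/def2-SVP in the gas phase. The blind forecast of -17.0 kcal/mol for the reaction energy in electronic energy between the separate, relaxed molecules of the two sides at ωB97M-V/def2-TZVP//B3LYP-D3(BJ)/def2-SVP in the gas phase lies 24.9 kcal/mol under the calculated value.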